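Here is the drawing in front of you, the same one the forecaster saw: `c1(cc(cc(c1)OCc1nc(nc(N[c:6]2cc(c([cH:4][cH:3]2)C)Cl)n1)N)S(C)(=O)=O)N1CCCC1=O.[CH3:1]>>CS(=O)(=O)c1cc(cc(c1)OCc1nc(nc(N)n1)N[C:6]1[C@H:3]([CH:4]=C(C)C(=C1)Cl)[CH3:1])N1CCCC1=O`. The forecaster thought of the cost to the ring: a ring radical would form, and the ring's special stability would be given up for a while. What would pay for that? The forecaster reasoned that a strong new carbon-carbon bond would largely offset the loss, so the step should be exothermic and the transition state early.

How hard should the approach be? The forecaster judged that a small radical would meet little hindrance at a carbon carrying only hydrogen. And where would the unpaired spin go? Attack at C3 should place it mainly on C4, C6 and the chlorine-bearing carbon. The forecaster reasoned that the nitrogen lone pair beside C6 would stabilize the spin there, though the triazine ring should draw that lone pair partly away. The spin on the chlorine-bearing carbon should gain a small further stabilization. The forecaster expected the amino group and the chlorine to polarize the ring in a slightly helpful way. The remote sulfonyl and lactam parts should matter little. The forecaster concluded that the barrier would sit slightly below that of plain benzene. An early transition state should also leave the forming bond much longer than the final one.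

Now you turn to the calculation. The change drawn is an attack of a small carbon radical at a carbon of a six-membered aromatic ring. In the drawing one new bond forms, C3-C1, and C3 ends up carrying both its hydrogen and the methyl group. Before any energy, you need the convention: counting starts at the isolated molecules, in gas-phase electronic energy. The geometries and energies are those of a neural network potential, OrbMol v2.

How high is the climb, then? The calculation arrives at a barrier that comes to 7.3 kcal/mol. The blind forecast of 6.5 kcal/mol for the barrier lies 0.8 kcal/mol under the calculated value. What separates the two sides of the step? Next comes a -19.0 kcal/mol reaction energy between the separated, relaxed molecules of the two sides. One starting conformer stands behind the barrier.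

Look now at the ring around C3. The optimised structures have a C3-C6 distance of 1.39 Å at the reactant end, C3-C6 measuring 1.41 Å in the transition state and C3-C6 measuring 1.50 Å at the product end of the path. On the other side of C3 you find C4-C3 of length 1.39 Å at the reactant end of the path, C4-C3 measuring 1.41 Å at the transition state and C4-C3 measuring 1.50 Å in the path's last minimum.

And the new bond? The product has C3-C1 of length 1.54 Å at the path's product end. The remaining question is the saddle point, which shows C3-C1 of length 2.20 Å at the saddle point. The forecast of 2.31 Å for C3-C1 is 0.11 Å longer than the calculated value. The potential approximates ωB97M-V/def2-TZVPD. The energy of the separated reactants was raised by four tenths of a kcal/mol, to match DFT on steps of this kind.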